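`O=[N+]([O-])c1ccc([C:2]([S:5][CH2:3][CH:7]=[CH2:9])=[CH2:8])cc1`

The ring in which the bonds change runs through six atoms, C2, S5, C3, C7, C9 and C8, and the step is drawn as `O=[N+]([O-])c1ccc([C:2]([S:5][CH2:3][CH:7]=[CH2:9])=[CH2:8])cc1>>O=[N+]([O-])c1ccc([C:2](=[S:5])[CH2:8][CH2:9][CH:7]=[CH2:3])cc1`. On the left, S5 links two carbon chains. C2 carries the nitrophenyl group and stands double-bonded to the methylene end C8, while C3 is the saturated carbon of an allyl chain whose double bond joins C7 to the terminal C9. The two ends of this chain of six atoms, C8 and C9, are the atoms that meet.

In the drawing, C8-C9 forms and S5-C3 breaks. C2-S5 rises to a double bond and C3-C7 rises to a double bond, while C8-C2 drops to a single bond and C7-C9 drops to a single bond. The new skeleton is a thioketone whose chain ends in a terminal alkene.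

The step drawn here, read from left to right, is a Claisen-type [3,3]-sigmatropic rearrangement of an allyl vinyl or allyl aryl ether, sulfide or amine. At the saddle point the six atoms of the ring lie in a boat.

How high does that saddle point stand above the reactant? How does its height read in each kind of energy, and at each level of theory? The level is ωB97M-V/def2-TZVP//B3LYP-D3(BJ)/def2-SVP in the gas phase, the energies are given in electronic energy and a barrier is counted from the reactant at its lowest located minimum, unless something else is named. The bare starting value is a barrier of 32.2 kcal/mol above the reactant at its lowest located minimum, in electronic energy at ωB97M-V/def2-TZVP//B3LYP-D3(BJ)/def2-SVP in the gas phase.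

The kinds of energy come next, one at a time. Vibrational zero-point motion brings the figure to a barrier of 31.8 kcal/mol above the reactant at its lowest located minimum, in electronic energy with zero-point energy at ωB97M-V/def2-TZVP//B3LYP-D3(BJ)/def2-SVP in the gas phase. Thermal terms then give a barrier of 31.3 kcal/mol above the reactant at its lowest located minimum, in enthalpy at ωB97M-V/def2-TZVP//B3LYP-D3(BJ)/def2-SVP in the gas phase. The free energy of activation is the difference in free energy between the transition state and the reactant, the quantity that enters a rate expression. Its harmonic form here is a barrier of 32.6 kcal/mol above the reactant at its lowest located minimum, in free energy (harmonic, 1 atm) at ωB97M-V/def2-TZVP//B3LYP-D3(BJ)/def2-SVP in the gas phase. At the level of the geometries themselves, the barrier, counted from the reactant at its lowest located minimum, moves by 0.4 kcal/mol when free energy (harmonic, 1 atm) takes the place of electronic energy at B3LYP-D3(BJ)/def2-SVP in the gas phase: the two values count as about the same. The treatment of the low modes is the next choice, and it gives a barrier of 32.4 kcal/mol above the reactant at its lowest located minimum, in free energy (low modes after Grimme, 1 atm) at ωB97M-V/def2-TZVP//B3LYP-D3(BJ)/def2-SVP in the gas phase. The standard state is the last choice on this line. The harmonic treatment then has a barrier of 32.6 kcal/mol above the reactant at its lowest located minimum, in free energy (harmonic, 1 M) at ωB97M-V/def2-TZVP//B3LYP-D3(BJ)/def2-SVP in the gas phase. The treatment of the low modes has a barrier of 32.4 kcal/mol above the reactant at its lowest located minimum, in free energy (low modes after Grimme, 1 M) at ωB97M-V/def2-TZVP//B3LYP-D3(BJ)/def2-SVP in the gas phase.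

Keeping the structures of the saddle point and of the minima on both sides as B3LYP-D3(BJ)/def2-SVP gave them, the barrier in electronic energy above the reactant at its lowest located minimum in the gas phase is 24.2 kcal/mol at B3LYP-D3(BJ)/def2-SVP, 25.4 kcal/mol at B3LYP-D3(BJ)/def2-TZVP, 28.5 kcal/mol at M06-2X/6-31G(d), 30.3 kcal/mol at M06-2X/def2-TZVP and 32.2 kcal/mol at ωB97M-V/def2-TZVP. Set against the level of the geometries, in electronic energy in the gas phase, the change from B3LYP-D3(BJ)/def2-SVP to B3LYP-D3(BJ)/def2-TZVP//B3LYP-D3(BJ)/def2-SVP raises the barrier, counted from the reactant at its lowest located minimum, by 1.2 kcal/mol. The next comparison is of the same form: in electronic energy in the gas phase, the change from B3LYP-D3(BJ)/def2-SVP to M06-2X/6-31G(d)//B3LYP-D3(BJ)/def2-SVP raises the barrier, counted from the reactant at its lowest located minimum, by 4.3 kcal/mol. Likewise, in electronic energy in the gas phase, the change from B3LYP-D3(BJ)/def2-SVP to M06-2X/def2-TZVP//B3LYP-D3(BJ)/def2-SVP raises the barrier, counted from the reactant at its lowest located minimum, by 6.1 kcal/mol.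

Where does the step lead? It ends at the thioketone `C=CCCC(=S)c1ccc([N+](=O)[O-])cc1`. The step has a reaction energy that comes to -4.9 kcal/mol between the minima at the two ends of the path, in electronic energy at B3LYP-D3(BJ)/def2-SVP in the gas phase. The step shows a reaction energy that comes to -2.4 kcal/mol between the minima at the two ends of the path, in electronic energy at ωB97M-V/def2-TZVP//B3LYP-D3(BJ)/def2-SVP in the gas phase.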